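What has to happen to the bonds in `C[CH:8]=O.C[C:2](C)=[C:9](N)O>>C[C:8](=O)[C:2](C)(C)[CH:9](N)O`, and how far does the barrier of this step depend on the kind of calculation behind it?

The steps of one class all share one pattern of changing bonds between the same elements; in this step a carbon-carbon bond forms, a carbon-hydrogen bond forms, a carbon-hydrogen bond breaks and a carbon-carbon double bond becomes a single bond; the members are steps that start from two molecules, taken from a public data set and computed anew. In the steps of one class the same bonds change and the same ones share an atom; the members have at most 10 non-hydrogen atoms.

C2-C8 and C9-H8 are the bonds to make and C8-H8 is the bond to break, while C9-C2 drops to a single bond. Take the two molecules in turn. One is acetaldehyde, `C[CH:8]=O`, whose carbonyl carbon C8 bears a methyl group, the oxygen and the hydrogen H8. The other, `C[C:2](C)=[C:9](N)O`, is an alkene with four substituents on its double bond: C2 bears two methyl groups, and C9 bears an amino group and a hydroxyl group. At the saddle point, C8, H8, C9 and C2 make up a ring of four atoms. The product, `C[C:8](=O)[C:2](C)(C)[CH:9](N)O`, is a ketone with a new carbon-carbon link between the two former molecules. C8 now bears C2 where it bore H8. C2 has four carbon neighbours: its two methyl groups, C8 and C9. C9 is now a saturated carbon, bearing the former H8 along with the amino and hydroxyl groups.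

Gas phase, electronic energies, barriers from the separated molecules; the geometries come from B3LYP-D3(BJ)/def2-SVP. This step's barrier reads 44.5 kcal/mol at M06-2X/def2-TZVP and 43.6 kcal/mol at ωB97M-V/def2-TZVP, a move by -0.9 kcal/mol. Its class, 86 steps computed alike, has a median of -0.3 kcal/mol for that change, with eight of ten from -1.8 kcal/mol to +0.8 kcal/mol: this step lies inside that span. A small median move, -0.3 kcal/mol: the allowance is what to mind; for a next step computed alike expect the barrier at ωB97M-V/def2-TZVP within 1.5 kcal/mol of its barrier at M06-2X/def2-TZVP plus the class's median: the sum lay that near in eight of ten or more of the steps counted. If nothing is added, this step's barrier at M06-2X/def2-TZVP is 0.9 kcal/mol off the one at ωB97M-V/def2-TZVP; once the median is added the distance is 0.6 kcal/mol (the sum: 44.2 kcal/mol): within the allowance. This step belongs to the 86 steps counted.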